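`[Pd+:6](<-[P:3](c1ccccc1)(c1ccccc1)c1ccccc1)(<-[OH:4][B-:1]([c:5]1cccs1)(O)O)[c:2]1cccc(c1C#N)Oc1ccc(-c2ncco2)cc1`

Next to the cationic palladium Pd6 sit an aryl ring held at C2, a phosphorus ligand and a boronate held through its oxygen O4. The step reads `[Pd+:6](<-[P:3](c1ccccc1)(c1ccccc1)c1ccccc1)(<-[OH:4][B-:1]([c:5]1cccs1)(O)O)[c:2]1cccc(c1C#N)Oc1ccc(-c2ncco2)cc1>>[Pd:6]([c:2]1c(C#N)c(ccc1)Oc1ccc(-c2occn2)cc1)(<-[OH:4][B:1](O)O)([c:5]1sccc1)<-[P:3](c1ccccc1)(c1ccccc1)c1ccccc1`. The aryl ring carries a nitrile beside C2; the ring carbon after the nitrile holds an ether oxygen, which leads to a benzene ring with an oxazole at its far end. Anionic B1 holds O4, two hydroxy groups and a thienyl ring, attached through C5, the ring carbon next to sulfur. The phosphine is triphenylphosphine, bound through P3. What happens here is an aryl transfer from boron to palladium (a transmetalation). C5 leaves B1 for Pd6. OrbMol v2 (a neural network potential) gave the energies and coordinates. After the step, Pd6 carries both rings and the phosphorus ligand, and neutral boric acid stays attached through O4. The drawing gives the bonds at each end and leaves the path between them open. Does the thienyl ring wait at a distance from the metal? C5 already touches Pd6 at the start, though the drawing shows no bond between the two. Only this step of the coupling was computed, starting from the bound boronate. How far has the transfer gone at the transition state? Pd6-C5 comes to 2.14 Å at the transition state, against 2.33 Å before the step and 2.04 Å after the step. C5-B1 passes from 1.65 Å before the step to 2.00 Å at the transition state. What happens meanwhile to the aryl bond on the metal? Pd6-C2 stays at 1.97 Å throughout. The potential imitates ωB97M-V in def2-TZVPD. How do the groups on the metal arrange themselves as the thienyl ring arrives? At the transition state the four atoms on Pd6 pair off, C5 across from P3 and O4 across from C2. At the saddle point the angle C2-Pd6-O4 comes to 171°; it is 175° before the step and 173° after the step. The angle C2-Pd6-C5 reads 92° in the transition structure, against 106° before the step and 85° after the step. What becomes of the oxygens on B1 as it loses the ring? At the transition state the total of the angles between the oxygens at B1 comes to 343°; it is 331° before the step and 360° after the step. Barriers count from the first minimum, in gas-phase electronic energy. The path crosses a saddle point 9.6 kcal/mol above the start. The barrier comes from a single initial conformer. Counted from the start, the final form is 3.6 kcal/mol lower. The end of this step carries a barrier of 13.2 kcal/mol for the way back.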